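Student: In `[CH:5]#[N+:7][NH-:9].N#CC[N:4]=[CH2:6]>>N#CC[N:4]1[CH:5]=[N:7][NH:9][CH2:6]1`, what has to change, atom by atom?

Tutor: Two bonds have to be made, C5-N4 and N9-C6, and N4-C6 drops to a single bond. As drawn, from left to right, this step is a 1,3-dipolar cycloaddition of a nitrile imine to an imine. The left side holds two molecules. The nitrile imine has C5, which bears one hydrogen, joined by a triple bond to N7, which has a formal positive charge; N7 is joined by a single bond to N9, which bears one hydrogen and has a formal negative charge. The imine has N4 joined by a double bond to C6, a methylene end, and N4 also bears a cyanomethyl group. The right side holds one molecule, a ring of five atoms running N4, C5, N7, N9, C6, with no formal charges. C5-N7 is a double bond there. No pair of atoms loses its bond.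

By reaction energy is meant the difference between the separate, relaxed molecules of the two sides; all energies are electronic energies in the gas phase; the geometries come from B3LYP-D3(BJ)/def2-SVP and stay the same at both levels. At B3LYP-D3(BJ)/def2-SVP this step's reaction energy is -58.8 kcal/mol; at ωB97M-V/def2-TZVP it is -62.2 kcal/mol; that is a shift of -3.4 kcal/mol. Within the class, over 49 counted steps, the shift has its median at -3.0 kcal/mol; -4.9 kcal/mol to -1.7 kcal/mol holds eight of ten; this step is among those counted and lies inside that span. For a further step of this class, the class's rule gives its reaction energy at ωB97M-V/def2-TZVP as the one at B3LYP-D3(BJ)/def2-SVP less 3.0 kcal/mol, with a margin of 1.9 kcal/mol, as far as that span reaches from the median; what the margin covers is the shift's spread among the counted steps, not the error of either level. This step by the rule: -58.8 kcal/mol less 3.0 kcal/mol comes to -61.8 kcal/mol; the calculation at ωB97M-V/def2-TZVP has -62.2 kcal/mol, a gap of 0.4 kcal/mol, inside the margin.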